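Let us put the step on the board and read it slowly: `COC(=O)C[C:8]1=[C:4](Cl)[CH2:1][S:3](=O)(=O)[CH2:2]1>>COC(=O)C[C:8]([C:4](Cl)=[CH2:1])=[CH2:2].O=[S:3]=O`. The forecaster thought of sulfur dioxide at once: the release of that stable molecule and the gain of diene conjugation should be what pays for the step. The step drawn here, read from left to right, is a cheletropic loss of sulfur dioxide from a 3-sulfolene to a diene.

Now we read the drawing atom by atom. The ring has five members: S3, C1, C4, C8 and C2. S3 carries two oxygens and is bonded to the two methylene carbons, C1 and C2. C4 and C8 share the ring double bond. C4 carries the chlorine, and C8 carries a methylene group that leads on to the methyl ester. Two bonds break, C1-S3 and C2-S3. On the right of the arrow, C1-C4 rises to a double bond, C8-C2 rises to a double bond, and C4-C8 drops to a single bond.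

With that drawn, we can follow the forecaster further. The forecaster argued that the cost would lie in the two strong carbon-sulfur bonds. It reasoned that both would have to be largely broken before the pi system could compensate. The barrier would be set by that balance of cost and repayment.

Then come the substituents. The forecaster reasoned that groups on the alkene carbons would act only indirectly. It argued that the lone pairs of the chlorine on C4 should stabilise developing radical or allylic character at C1, but this is probably mistaken, since C4 is the middle carbon of that allyl unit, where the radical's orbital has a node. On the forecaster's premise, C1-S3 should be the more advanced bond and the longer of the two. The forecaster thought that the ester-bearing methylene on C8 would exert only a weak inductive effect on C2, so that C2-S3 would lag slightly. Both bonds would be stretched past a normal single bond and yet remain unsevered. The forecaster judged that the ring double bond would have only partly migrated at the saddle point. The sulfur should still be close to both carbons. The forecaster concluded that the transition state would lie centrally between the ring and the separated products.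

Now to the optimised structures, beginning with the two bonds that break. The path starts with C1-S3 measuring 1.85 Å at the reactant end of the path and C2-S3 measuring 1.83 Å. The saddle point has C1-S3 measuring 2.25 Å at the transition state. The forecast of 2.50 Å for C1-S3 came out 0.25 Å too long. On the other side of the sulfur, the saddle point has C2-S3 measuring 2.40 Å. The forecast of 2.35 Å for C2-S3 came out 0.05 Å too short, which counts as a hit.

Next we look at the electrons; bond orders are Wiberg bond orders in the IAO basis and charges are IAO charges, at B3LYP-D3(BJ)/def2-SVP. The two bonds to sulfur carry a C1-S3 bond order of 0.38 at the transition state and a C2-S3 bond order of 0.30. The three carbon-carbon bonds of the chain show a C1-C4 bond order of 1.35, a C8-C2 bond order of 1.40 and a C4-C8 bond order of 1.39.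

The charges go on the board too, each beside its starting value. For the sulfur we write S3 with a charge of 1.92 e at the reactant end of the path and S3 with a charge of 1.52 e at the transition state. For one methylene carbon we write C1 with a charge of -0.44 e at the reactant end of the path and C1 with a charge of -0.35 e at the transition state. For the other we write C2 with a charge of -0.45 e at the reactant end of the path and C2 with a charge of -0.30 e at the transition state.

How far along the path does the saddle point stand? C1-S3 stands at 51% of its change in bond order, and C2-S3 stands at 59% of its change in bond order. The forecast that C1-S3 would be the longer and more advanced bond does not hold. The two breaking bonds have made 55% of their change in bond order on average. Along the path the bonds change in one stage. The blind forecast that the transition state would be central holds: the transition state is central.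

That leaves the energies. Energies are given in electronic energy at ωB97M-V/def2-TZVP//B3LYP-D3(BJ)/def2-SVP in the gas phase, unless something else is named, and a barrier is counted from the reactant at its lowest located minimum. For the two ends of the step, the calculation finds a reaction energy of 18.6 kcal/mol in electronic energy between the separate, relaxed molecules of the two sides at ωB97M-V/def2-TZVP//B3LYP-D3(BJ)/def2-SVP in the gas phase.

The surrounding medium comes next. Going from the gas phase to the SMD (solvation model based on density) continuum model of toluene at B3LYP-D3(BJ)/def2-SVP, in electronic energy, raises the barrier, counted from the reactant at its lowest located minimum, by 1.5 kcal/mol. Going from the gas phase to the SMD (solvation model based on density) continuum model of acetonitrile at B3LYP-D3(BJ)/def2-SVP, in electronic energy, raises the barrier, counted from the reactant at its lowest located minimum, by 2.3 kcal/mol.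

Now we come to the climb itself, written out functional by functional. With the saddle point and the minima on both sides kept as optimised at B3LYP-D3(BJ)/def2-SVP, the barrier in electronic energy above the reactant at its lowest located minimum in the gas phase comes to 19.8 kcal/mol at B3LYP-D3(BJ)/def2-SVP, 23.6 kcal/mol at B3LYP-D3(BJ)/6-31G(d), 33.5 kcal/mol at M06-2X/def2-TZVP, 36.9 kcal/mol at ωB97X-D/def2-TZVP and 35.4 kcal/mol at ωB97M-V/def2-TZVP. The blind forecast of 34.0 kcal/mol for the barrier in electronic energy above the reactant at its lowest located minimum at ωB97M-V/def2-TZVP//B3LYP-D3(BJ)/def2-SVP in the gas phase came out 1.4 kcal/mol too low, which counts as a hit.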